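Which bonds have to be made and broken, and between which named atoms, in `COCC[C:4]#[CH:7].C[BH:1]C>>COCC/[CH:4]=[CH:7]/[B:1](C)C`?

As drawn, from left to right, this step is a hydroboration of an alkyne by a free monomeric borane, boron and hydrogen adding to one side over four centres.

Two bonds form, C7-B1 and C4-H1, and one breaks, B1-H1: H1 passes from B1 to C4. C7-C4 is a triple bond in the alkyne and a double bond in the product.

What are the two molecules on the left? The alkyne is a terminal one: C7 carries its own hydrogen, and C4 carries a chain of two methylene groups ending in a methoxy group. The borane has B1 bonded to H1 and to two methyl groups.

What stands on the right? One molecule, an alkenyl borane. B1 and its two methyl groups are bonded to the terminal carbon C7, and C4 carries the former H1 and the chain. As drawn, the chain and B1 lie on opposite sides of the double bond.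

Both levels are run on one set of geometries, from B3LYP-D3(BJ)/def2-SVP; each reaction energy is taken between the separate, relaxed molecules of the two sides; the comparison is of electronic energies in the gas phase.

For this step the calculation gives a reaction energy of -47.7 kcal/mol at M06-2X/def2-TZVP and of -49.7 kcal/mol at ωB97M-V/def2-TZVP: a shift of -2.0 kcal/mol.

Among the 104 steps counted for this class, the median shift is -1.9 kcal/mol, with eight of ten between -2.3 kcal/mol and -1.4 kcal/mol; among those counted, this step lies inside that span.

On a further step of the class, its reaction energy at M06-2X/def2-TZVP less 1.9 kcal/mol stands for the one at ωB97M-V/def2-TZVP, usually to within 0.5 kcal/mol, that span's farthest reach from its median; that margin is on the change of level alone.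

Applied to this step, the rule turns -47.7 kcal/mol into -49.6 kcal/mol (less 1.9 kcal/mol); the calculation at ωB97M-V/def2-TZVP has -49.7 kcal/mol; the difference, 0.1 kcal/mol, is inside the margin.

How often such an estimate holds was counted on some computed cases of the class; for further cases it may hold less often.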